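What happens to the barrier of a ring closure when the fluorine on the side chain of the aldehyde gives way to an ethoxy group? The fluoro member is drawn as `C[C:4](=[CH2:3])[C:6](F)=[CH2:7].FC[CH:1]=[O:9]>>C[C:4]1=[C:6](F)[CH2:7][O:9][C@@H:1](CF)[CH2:3]1`. The diene `C=C(C)C(=C)F` is common to both members; its partner is `O=CCF` in the fluoro member and `CCOCC=O` in the ethoxy member, whose product is `CCOC[C@H]1CC(C)=C(F)CO1`.

C3 bonds to the carbonyl carbon C1 and C7 bonds to the carbonyl oxygen O9, so a six-membered ring closes. Two bonds form. C1-O9 drops to a single bond, as do C3-C4 and C6-C7, and C4-C6 rises to a double bond, with fluorine on C6 and the methyl group on C4. The exchanged group stands on the carbon attached to C1. That carbon neither gains nor loses a bond; C1, next to it, gains the bond to C3.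

Three questions are open. How far does the barrier move? What becomes of each new bond at the transition state? And where does the step end?

For the energies that concern the first question, unless the sentence names something else, read every energy as electronic energy at ωB97M-V/def2-TZVP on geometries from B3LYP-D3(BJ)/def2-SVP in the gas phase and every barrier as measured from the separated molecules. In the calculation, going from the fluoro member to the ethoxy member raises the barrier in electronic energy above the separated molecules at ωB97M-V/def2-TZVP//B3LYP-D3(BJ)/def2-SVP in the gas phase by 2.1 kcal/mol, from 25.6 kcal/mol to 27.7 kcal/mol.

Now the transition states, where by bond order is meant the Wiberg bond order in the IAO basis, at B3LYP-D3(BJ)/def2-SVP. The exchanged group stands next to C1. The bond to ask about is therefore C3-C1, and then C7-O9, the bond at the other end of the aldehyde. How far has each come in the two members? C3-C1 is further along than C7-O9 at the transition state of the fluoro member, and at the transition state of the ethoxy member, C7-O9 is less advanced than C3-C1. Set side by side, the two members are about the same in the mean share of their change in bond order that the two forming bonds have made, the share of its change in bond order that C3-C1 has made, the share of its change in bond order that C7-O9 has made and the synchronicity, all at the transition state. As for the position along the path, the transition state is central in both members.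

At the far end of the step, with both rings closed, the reaction energy in electronic energy between the separate, relaxed molecules of the two sides at ωB97M-V/def2-TZVP//B3LYP-D3(BJ)/def2-SVP in the gas phase for the ethoxy member, -27.5 kcal/mol, is higher than that for the fluoro member, -29.1 kcal/mol.

A second pair of barriers stands beside the first: the barrier in electronic energy above the separated molecules at B3LYP-D3(BJ)/def2-SVP in the gas phase for the ethoxy member, 20.9 kcal/mol, is higher than that for the fluoro member, 19.2 kcal/mol.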